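How high a barrier does this aryl radical face in closing its ring?

Let us read the drawing first: `O(C[CH:6]=[CH2:9])c1c(-c2cc3cc(ccc3o2)C2=NCCN2)ccc(C2NCCN=2)[c:2]1>>C1CN=C(N1)c1ccc2c(c1)cc(-c1ccc(C3NCCN=3)[c:2]3[CH2:9][CH:6]COc31)o2`. C2 is the radical carbon of a benzene ring, flanked by the ring carbon that carries the imidazoline group and the ring carbon that carries the oxygen. That oxygen bears a methylene group, which joins the alkene carbon C6, and C9 is the terminal methylene end of the alkene. The benzofuran sits on the ring carbon beyond the oxygen. The new bond is C9-C2, and C9-C6 turns into a single bond.

This is a six-membered ring closure by an aryl radical on an allyl group.

The forecaster reasoned that an aryl sigma radical should be very reactive and unstabilised. It thought the conversion of the alkene pi bond into a carbon-carbon sigma bond would be strongly exothermic, so the transition state should be early, with a long forming bond. The forecaster argued that the short tether would pay a geometric penalty in bringing C9 near C2. It expected a barrier above that of a simple intermolecular addition. The forecaster judged that the imidazoline and benzofuran groups would have little effect. The forecaster assumed that the ring constraint would pull the atoms together a little at the transition state.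

Now the geometry. The alkene bond in the reactant comes with a C9-C6 length of 1.32 Å at the path's start. The new bond shows a C9-C2 separation of 2.34 Å in the transition state, and the alkene bond stands beside it with C9-C6 at 1.34 Å in the transition structure. The guess of 2.30 Å for C9-C2 turned out 0.04 Å too short. Next come C9-C2 measuring 1.51 Å at the end of the path and C9-C6 measuring 1.49 Å at the path's product end.

For the energies, the scale is gas-phase electronic energy, from the minimum on the reactant side. Both energies and geometries stem from a neural network potential named OrbMol v2.

For this closure the calculation shows a 7.9 kcal/mol barrier. As for the height, the blind guess of 8.0 kcal/mol for the barrier came out 0.1 kcal/mol too high. Closing the ring comes with a -34.4 kcal/mol reaction energy, between the minima at either end. The barrier belongs to a single initial conformer. The potential approximates ωB97M-V in def2-TZVPD.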